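`C[C@H:6]1[CH:3]=[C:1](C=O)[CH2:4][C:7]1=[O:9]>>C/[CH:6]=[CH:3]/[C:1](C=O)=[CH2:4].[C-:7]#[O+:9]`

`C[Si](C)(C)C[C:1]1=[CH:3][C@@H:6](C)[C:7](=[O:9])[CH2:4]1>>C[Si](C)(C)C[C:1](/[CH:3]=[CH:6]/C)=[CH2:4].[C-:7]#[O+:9]`

One class holds both reactions shown: taken from left to right as drawn, either one is a cheletropic loss of carbon monoxide from a cyclic ketone to a diene.

Both reactions share one frame. On the left-hand side stands one molecule, a five-membered cyclic ketone with one carbon-carbon double bond in the ring and a methyl group on a ring carbon. On the right-hand side stand two molecules, an open-chain diene and carbon monoxide. The carbonyl carbon C7 sits between C6 and C4 in the ring. C6-C7 and C4-C7 break, so the ring is gone, and C7 and O9 stand on the right-hand side as carbon monoxide. C7-O9, a double bond on the left-hand side, is a triple bond on the right-hand side. C3-C1, the ring double bond, drops to a single bond. C6-C3 rises to a double bond, and so does C1-C4; these two make up the diene. The one group that is changed sits on C1: the formyl member carries a formyl group there, the (trimethylsilyl)methyl member a (trimethylsilyl)methyl group. On the left-hand side, C1 is an atom whose bonds change, as it belongs to both C3-C1 and C1-C4, and it is next to C4, which is bonded to C7. On the right-hand side the group stands on C1 as an inner carbon of the diene, between C3 and C4.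

Reaction energies are ranked with their signs, the more negative being the lower, and not ranked at 1.0 kcal/mol or less apart; a reaction energy is, for both members, the difference between the separate, relaxed molecules of the two sides, left-hand side subtracted from right-hand side; in the solvent model no structure is relaxed again: reactants and products stand as optimised in the gas phase; the reaction energies compared are electronic ones, from the single level B3LYP-D3(BJ)/def2-SVP.

The formyl member's reaction energy in the gas phase amounts to 28.5 kcal/mol, the (trimethylsilyl)methyl member's to 28.3 kcal/mol; neither is named as the lower, since 0.2 kcal/mol is too close to call.

In a conductor-like polarizable continuum model of acetonitrile, 31.5 kcal/mol is computed as the reaction energy of the formyl member, 30.4 kcal/mol as that of the (trimethylsilyl)methyl member; the difference comes to 1.1 kcal/mol, and the lower value belongs to the (trimethylsilyl)methyl member.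

The difference, the (trimethylsilyl)methyl member's reaction energy less the formyl member's, is itself a reaction energy: that of a formal exchange, the (trimethylsilyl)methyl member's reaction run forwards and the formyl member's run backwards.

From the gas phase to the conductor-like model of acetonitrile, +3.0 kcal/mol is the shift of the formyl member's reaction energy and +2.1 kcal/mol that of the (trimethylsilyl)methyl member's; with its sign, the difference is -0.2 kcal/mol before and -1.1 kcal/mol after the change, 0.9 kcal/mol apart.

From 264 reactions of this class 320 pairs were formed and counted: signs aside, the median is 2.3 kcal/mol for a reaction energy's shift and 0.4 kcal/mol for a difference's change, and 0.9 kcal/mol bounds the change in eight pairs out of ten; for the 192 pairs that can be ranked in the gas phase, the ranking in the conductor-like model of acetonitrile is the same in 175, reversed in none and too close to call in 17; this pair was itself counted.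

For a pair of the class that was not counted, estimate the difference in the conductor-like model of acetonitrile by the one in the gas phase; eight times out of ten the two lie within 0.9 kcal/mol; the lower member stays the lower in 175 of 192 pairs that can be ranked; the 0.4 kcal/mol of a difference compares with 2.3 kcal/mol for a reaction energy on its own: at least double; what is measured is the change of medium, not the error of the continuum model.

Held against that rule, this pair's difference changes by 0.9 kcal/mol, within the rule's 0.9 kcal/mol; the call is too close in the gas phase; in the conductor-like model of acetonitrile the lower reaction energy belongs to the (trimethylsilyl)methyl member.

How often such an estimate holds was counted on some computed cases of the class; for further cases it may hold less often.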